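Begin with what the drawing settles: `COC(=O)[C:8](C(C)=O)=[N+:4]=[N-:3].C/[CH:7]=[CH:9]\OC(F)(F)F>>COC(=O)[C@@:8]1(C(C)=O)[N:4]=[N:3][C@H:9](OC(F)(F)F)[C@@H:7]1C`. C8 carries the ester group and an acetyl group and is bonded to N4, and N3 is the terminal nitrogen. In the other molecule, C7 carries a methyl group and C9 carries a trifluoromethoxy group through its oxygen. The step drawn here, read from left to right, is a 1,3-dipolar cycloaddition of a diazo compound to an alkene.

Two bonds form: C8-C7 and N3-C9. C8-N4 drops to a single bond, and C7-C9 drops to a single bond. The product holds a five-membered ring. That much is bookkeeping, and a drawing supplies no height for the climb to the saddle point. Before any figure can mean something, a sceptic has to ask: which kind of energy, counted from which zero, from which method, and in what surroundings?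

For what comes next, energies are given in electronic energy at ωB97M-V/def2-TZVP//B3LYP-D3(BJ)/def2-SVP in the gas phase and a barrier is counted from the separated molecules, unless something else is named. On that footing the calculation finds a barrier that comes to 28.8 kcal/mol above the separated molecules, in electronic energy at ωB97M-V/def2-TZVP//B3LYP-D3(BJ)/def2-SVP in the gas phase.

Is that zero the right one to ask about? The two molecules also form a complex at the reactant end of the path, and that minimum is a starting point of its own. Taking it as the zero brings a barrier that comes to 31.3 kcal/mol above the complex of the two partners, in electronic energy at ωB97M-V/def2-TZVP//B3LYP-D3(BJ)/def2-SVP in the gas phase.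

How far apart do the two zeros lie for the method behind the geometries? Here, counted from the complex of the two partners the barrier in electronic energy at B3LYP-D3(BJ)/def2-SVP in the gas phase is 5.9 kcal/mol higher than counted from the separated molecules. The depth of the complex is no sharp number here: in a double-zeta basis close partners borrow each other's basis functions, and that lowers both the complex and the transition state by a few kcal/mol against the separated molecules.

Does the method alone move the figure? The test is to leave every structure untouched and change only the energy evaluation. Side by side, keeping the structures of the saddle point and of the minima on both sides as B3LYP-D3(BJ)/def2-SVP gave them, the barrier in electronic energy above the separated molecules in the gas phase is 23.0 kcal/mol at B3LYP-D3(BJ)/def2-SVP, 32.2 kcal/mol at B3LYP/6-31G(d), 22.7 kcal/mol at PBE0-D3(BJ)/def2-SVP, 31.5 kcal/mol at ωB97X-D/def2-TZVP and 28.8 kcal/mol at ωB97M-V/def2-TZVP.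

Each value can then be read against the method that produced the geometries. One comparison runs as follows: with B3LYP-D3(BJ)/def2-SVP as the reference, B3LYP/6-31G(d)//B3LYP-D3(BJ)/def2-SVP gives a barrier, counted from the separated molecules, that is 9.2 kcal/mol higher, in electronic energy in the gas phase. Next, with B3LYP-D3(BJ)/def2-SVP as the reference, ωB97X-D/def2-TZVP//B3LYP-D3(BJ)/def2-SVP gives a barrier, counted from the separated molecules, that is 8.5 kcal/mol higher, in electronic energy in the gas phase. Then, with B3LYP-D3(BJ)/def2-SVP as the reference, PBE0-D3(BJ)/def2-SVP//B3LYP-D3(BJ)/def2-SVP moves the barrier, counted from the separated molecules, by no more than 0.3 kcal/mol, in electronic energy in the gas phase: the two values count as about the same.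

The surroundings are still unasked about, and two continuum models of each of two solvents can answer. To start, at B3LYP-D3(BJ)/def2-SVP, in electronic energy, a conductor-like polarizable continuum model of toluene in place of the gas phase moves the barrier, counted from the separated molecules, by 0.4 kcal/mol: the two values count as about the same. Staying with that solvent, at B3LYP-D3(BJ)/def2-SVP, in electronic energy, the SMD (solvation model based on density) continuum model of toluene in place of the gas phase moves the barrier, counted from the separated molecules, by 0.2 kcal/mol: the two values count as about the same. Turning to the second solvent, at B3LYP-D3(BJ)/def2-SVP, in electronic energy, a conductor-like polarizable continuum model of acetonitrile in place of the gas phase moves the barrier, counted from the separated molecules, by 0.7 kcal/mol: the two values count as about the same. With its other model, at B3LYP-D3(BJ)/def2-SVP, in electronic energy, the SMD (solvation model based on density) continuum model of acetonitrile in place of the gas phase lowers the barrier, counted from the separated molecules, by 1.5 kcal/mol.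

Where does the step lead once the saddle point is passed? The step ends with a -17.2 kcal/mol reaction energy between the minima at the two ends of the path, in electronic energy at ωB97M-V/def2-TZVP//B3LYP-D3(BJ)/def2-SVP in the gas phase. The path shows a -8.7 kcal/mol reaction energy between the minima at the two ends of the path, in electronic energy at B3LYP-D3(BJ)/def2-SVP in the gas phase.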